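How high is the barrier when these two molecules join into one ring, and where on the path does the transition state lie?

Let us read the drawing together, and leave every number until the structures have had their say. Here is the reaction: `c1ccc([N+:7](=[CH2:6])[O-:2])cc1.CC(=O)[C:8](C)=[CH2:1]>>CC(=O)[C@@:8]1(C)[CH2:6][N:7](c2ccccc2)[O:2][CH2:1]1`. Take the left partner, `c1ccc([N+:7](=[CH2:6])[O-:2])cc1`. N7 is the middle atom of a chain of three. It carries a positive formal charge and a phenyl ring, it is joined to O2, which carries a negative formal charge, and it is joined by a double bond to C6, a methylene end. Now the other partner, `CC(=O)[C:8](C)=[CH2:1]`. Its double bond runs from C8 to C1. C1 is a methylene end with nothing on it besides its two hydrogens. C8 carries two groups, a methyl group and an acetyl group.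

As drawn, from left to right, this step is a 1,3-dipolar cycloaddition of a nitrone to an alkene.

Compare the two sides of the drawing and you can name the changes. Two bonds form, C6-C8 and O2-C1. C6 therefore ends up joined to the carbon that bears the methyl and acetyl groups, and O2 to the methylene end C1. C6-N7 drops to a single bond, and C8-C1 drops to a single bond. The formal charges on N7 and O2 are gone on the right-hand side. The product carries a ring of five atoms. Its ring runs C8, C6, N7, O2, C1, and the phenyl ring stays on N7 while the methyl and acetyl groups stay on C8.

That brings us to what you asked, and the numbers can now come in. What follows is electronic energy at B3LYP-D3(BJ)/def2-SVP in the gas phase, with each barrier counted from the complex of the two partners, wherever nothing else is named. By bond order is meant the Wiberg bond order in the IAO basis, by charge the IAO charge. As for the path as a whole, the path runs in one stage.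

Keep your eye on the two pairs that must join, C6 with C8 and O2 with C1, and walk on from the reactant end. 26% into the stretch of the path in which the bonds change, the electronic energy at B3LYP-D3(BJ)/def2-SVP in the gas phase stands at 5.2 kcal/mol above the complex of the two partners; C6-C8 is 2.54 Å long (bond order 0.12), O2-C1 is 2.21 Å long (0.21).

Now your second question: where does the transition state lie? The transition state is reached at 48% of the stretch of the path in which the bonds change.

And your first question: how high does it stand? The calculation gives a 7.9 kcal/mol barrier in electronic energy above the complex of the two partners at B3LYP-D3(BJ)/def2-SVP in the gas phase. Beside it stands an 11.1 kcal/mol barrier in electronic energy above the complex of the two partners at ωB97M-V/def2-TZVP//B3LYP-D3(BJ)/def2-SVP in the gas phase.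

How far have the two forming bonds come at that point, counted in bond order? At the transition state the two forming bonds stand, on average, at 37% of their change in bond order; under 40% counts as early and over 60% as late, so it is early; the per cent of the stretch measures something else, the place on the way.

Look again at C6-C8 and O2-C1. 97% into the stretch of the path in which the bonds change, the electronic energy at B3LYP-D3(BJ)/def2-SVP in the gas phase stands at 19.0 kcal/mol below the complex of the two partners; C6-C8 is 1.70 Å long (bond order 0.86), O2-C1 is 1.48 Å long (0.91).

The point at 97% of that stretch is not the path's end: its energy stands 6.7 kcal/mol above the minimum at the product end of the path. The step comes out in the calculation with a -25.7 kcal/mol reaction energy in electronic energy between the minima at the two ends of the path at B3LYP-D3(BJ)/def2-SVP in the gas phase.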